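The first thing the forecaster thought about was which ends of the two molecules would meet. The step as drawn runs `CC[N+:3](=[CH2:9])[O-:2].Fc1c(F)c(F)c([C:1]#[CH:6])c(F)c1F>>CC[N:3]1[CH2:9][CH:6]=[C:1](c2c(F)c(F)c(F)c(F)c2F)[O:2]1`.

The step drawn here, read from left to right, is a 1,3-dipolar cycloaddition of a nitrone to an alkyne.

Partner A is `[CH2:9]=[N+:3]([O-:2])CC`, which bears O2, N3 and C9, and partner B is `[CH:6]#[C:1]c1c(F)c(F)c(F)c(F)c1F`, which bears C1 and C6.

Which atoms take part? Partner A has two ends: C9, a methylene carbon bonded to N3, and O2, the oxygen on N3. O2 carries the formal negative charge and N3 the formal positive one. The triple bond of partner B joins C6, which bears a hydrogen, to C1, which bears the pentafluorophenyl ring. C9-C6 forms and O2-C1 forms, while C9-N3 drops to a single bond. An ethyl group stays on N3 throughout. The product holds a ring of five atoms. Its one double bond outside the fluorinated ring joins C6 and C1.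

How high should the climb be? The forecaster reasoned that the fluorinated ring would withdraw electrons strongly and lower the energy of the alkyne's empty orbital. That should make the barrier somewhat lower than for an alkyne with a plain aryl or alkyl group. It expected a cost all the same, because the alkyne would have to bend and the nitrone would have to give up its delocalization. The forecaster reasoned from these two pulls toward a figure for the barrier.

Which new bond should be the more advanced? The forecaster reasoned that C9-C6 would be, since it would join two relatively unhindered carbons, the dipole carbon and the terminal alkyne carbon. The forecaster argued that O2-C1 would trail, since it would involve the internal carbon beside the fluorinated ring and the oxygen end of the dipole, which the forecaster mistook for the less nucleophilic end, though in a nitrone the oxygen is the more nucleophilic one.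

What look should the transition state have? The forecaster concluded that both distances would stand well beyond final bond lengths while the partners had only partly distorted. It inferred that the transition state would be early.

Now to the calculation: here the level is ωB97M-V/def2-TZVP//B3LYP-D3(BJ)/def2-SVP in the gas phase, energies are told in electronic energy with zero-point energy and a barrier is measured from the separated molecules, save where something else is named. The saddle point between the two sides has a single imaginary frequency of 409i cm-1.

What does it cost to reach that point? The 11.1 kcal/mol of electronic energy to distort partner A, the 9.3 kcal/mol of electronic energy to distort partner B and the electronic interaction energy of -15.9 kcal/mol between them add up to the barrier of 4.5 kcal/mol in electronic energy above the separated molecules at B3LYP-D3(BJ)/def2-SVP in the gas phase. The climb depends on the method applied to those same structures. Keeping the structures of the saddle point and of the minima on both sides as B3LYP-D3(BJ)/def2-SVP gave them, the barrier in electronic energy with zero-point energy above the separated molecules in the gas phase is 5.4 kcal/mol at B3LYP-D3(BJ)/def2-SVP, 4.8 kcal/mol at B3LYP-D3(BJ)/6-31G(d), 11.6 kcal/mol at ωB97X-D/6-311+G(d,p), 8.6 kcal/mol at ωB97X-D/def2-SVP and 12.3 kcal/mol at ωB97M-V/def2-TZVP. The blind forecast of 14.0 kcal/mol for the barrier in electronic energy with zero-point energy above the separated molecules at ωB97M-V/def2-TZVP//B3LYP-D3(BJ)/def2-SVP in the gas phase came out 1.7 kcal/mol too high, which counts as a hit.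

Where do the two new bonds stand at the saddle point? On the carbon side, the optimised structure has C9-C6 measuring 2.05 Å at the transition state. The forecast of 2.20 Å for C9-C6 came out 0.15 Å too long, which counts as a hit.

The oxygen side is the next question. Here the same structure has O2-C1 measuring 2.33 Å. The forecast of 2.40 Å for O2-C1 came out 0.07 Å too long, which counts as a hit.

What lies at the end of the path? The ring then closes with C9-C6 measuring 1.50 Å at the product end of the path and O2-C1 measuring 1.37 Å. The step as a whole comes to a reaction energy of -47.1 kcal/mol between the separate, relaxed molecules of the two sides, in electronic energy with zero-point energy at ωB97M-V/def2-TZVP//B3LYP-D3(BJ)/def2-SVP in the gas phase.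

How far has each bond come at the saddle point? For this question, charges are IAO charges and bond orders are Wiberg bond orders in the IAO basis, at B3LYP-D3(BJ)/def2-SVP. The new bonds stand at a bond order of 0.42 for C9-C6 at the transition state and a bond order of 0.22 for O2-C1. The bonds already in place stand at a bond order of 1.35 for C9-N3, a bond order of 2.44 for C6-C1 and a bond order of 1.28 for N3-O2.

How does the motion across the saddle divide between the new bonds? In that mode, of the stretching of the two forming bonds in the imaginary mode, C9-C6 makes up 83%. Along the path C9-C6 changes before O2-C1, and the structure has a synchronicity of 0.68 at the transition state.

The last question is the look of the transition state. C9-C6 has made 41% of its change in bond order at the transition state, and O2-C1 has made 21% of its change in bond order. On average the two forming bonds stand at 31% of their change in bond order. The blind forecast that the transition state would be early holds: this is an early transition state.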